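The bonds that change belong to this step: `Cc1cnc(CSc2nc3cc([C:2](C)=[O:4])ccc3[nH]2)c(C)c1.[RuH2:1]<-1<-2(<-[P](C(C)C)(C(C)C)CC[NH:5]1CC[P]2(C(C)C)C(C)C)<-[C-]#[O+]>>Cc1cnc(CSc2nc3cc([C@H:2](C)[O-:4])ccc3[nH]2)c(C)c1.[RuH+:1]<-1<-2(<-[NH:5](CC[P]1(C(C)C)C(C)C)CC[P]2(C(C)C)C(C)C)<-[C-]#[O+]`. By the drawing, C2-H1 forms while Ru1-H1 breaks. What happens here is the shift of a hydride from a pincer complex of ruthenium to a carbonyl group, as far as the ion pair. An arrow in the drawing is a bond whose two electrons come from the ligand. At the start Ru1 bears carbon monoxide and an amine pincer with two diisopropylphosphino arms. Ru1 also carries H1 and a further hydride, and N5 on the pincer bears H5. The ketone is an acetyl group, C2 bonded to O4 and a methyl group, on the benzene ring of a benzimidazole, and a thioether joins that ring system to a dimethylpyridine. The two drawn molecules make up one complex at the start. Energies and structures were produced by OrbMol v2, a neural network potential. No bond lengths are given for the start and the end, as too few were checked.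

The forecaster saw the drawing, the kind of step, the method and a note on the starting form, but no number. The forecaster noted that the metal held two hydrides opposite each other, each weakening the other's bond, and it judged H1 strongly hydridic. It reasoned that the carbon monoxide took some density from the metal, while the phosphino arms and the amine kept that metal electron-rich. It judged C2 moderately electrophilic, the aryl ring and the fairly electron-rich fused ring tempering its reactivity a little. It expected H5 to hold O4 from the start and to hold it harder as negative charge built on that oxygen, with no prior dissociation or open site at the metal needed, and it concluded that the barrier stayed modest. It weighed the cost of separating charge in the gas phase against the tight contact, the strong hydrogen bond to H5, the loss of the mutual hydride arrangement and the new carbon-hydrogen bond, and it expected an ion pair slightly uphill, perhaps in a shallow well. It reasoned that a slightly uphill step had a somewhat late saddle point, with the hydride still nearer the metal and C2-H1 long. It also expected Ru1-H1 to stretch only a little, as a soft metal-hydrogen bond lengthened little before the hydride was handed over.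

OrbMol v2 aims to copy ωB97M-V/def2-TZVPD, and a small network taught at this level on similar steps corrected the electronic energies. Electronic energies hold no zero-point energy, and a hydrogen moves in this step. Barriers count from the starting form, as gas-phase electronic energy. The path crosses a saddle point 10.3 kcal/mol above the start. One arrangement and conformer of the partners was followed, and a lower one may exist. For the barrier the guess was 8.0 kcal/mol, 2.3 kcal/mol too low. The step ends 7.3 kcal/mol above its start. The guess of 3.0 kcal/mol for end minus start proved 4.3 kcal/mol too low. The step ends at an ion pair, in which O4 is held by H5 on N5. At the end C2 carries the former H1, O4, the methyl group and the benzimidazole, while Ru1 keeps the pincer, the carbon monoxide and the further hydride. The drawing leaves it out, but at the end H1 is still held by Ru1 as well. The ion pair faces a barrier that comes to 3.0 kcal/mol for the way back. One barrier of the step, forward or back, is near the error of the method.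

At the transition state C2-H1 measures 1.59 Å. The guess for C2-H1 at the saddle, 1.70 Å, was 0.11 Å too long. At the transition state Ru1-H1 measures 1.78 Å. The guess for Ru1-H1 at the transition state, 1.84 Å, lay 0.06 Å too long. By distance the hydride is nearer C2 than Ru1 at the saddle, so the guess that it would still be nearer the metal did not hold. O4···H5 is 1.83 Å at the saddle, and at the transition state N5-H5 comes to 1.03 Å. The angle N5-H5-O4 measures 157° in the transition state. O4-C2 is 1.26 Å at the saddle point, and at the transition state Ru1-N5 reads 2.18 Å. At the transition state the angle Ru1-H1-C2 comes to 143°.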